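Start with what is drawn. In `[H]/N=[CH:4]\[O:5]CC` the carbon C4 carries one hydrogen, a double bond to an imine nitrogen, and the ethoxy oxygen O5. The other reactant, `C=[CH2:2]`, is plain ethylene: C2 is a vinylic carbon with no substituent beyond its hydrogens, one of which is H2. The products are `[H]/N=[CH:4]\[CH:2]=C` and `CC[OH:5]`. Reading one side against the other, two bonds form and two break. C4-C2 forms and O5-H2 forms. H2-C2 breaks and O5-C4 breaks. The four reacting atoms make up a ring of four at the transition state.

From the structures alone, the forecaster expected a hard step. It reasoned that ethylene would be a poor nucleophile and that its vinylic bond to hydrogen should be strong and not acidic. The forecaster judged the carbon bearing the ethoxy group to be only a middling electrophile, since lone-pair donation from oxygen should stabilise it. The forecaster thought that this stabilisation would have to be given up as the oxygen leaves. It reasoned that positive charge would build on the ethylene fragment, which should make the hydrogen acidic enough to go to the oxygen. The forecaster pictured the carbon-carbon bond as rather short at the saddle point, and it expected the hydrogen to be only partly handed over. The forecaster concluded that the carbon-carbon bond should therefore be further along than the breaking bond from carbon to hydrogen. The two sides were expected to lie close in energy, so the forecaster thought the barrier would get no help from that quarter.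

The RGD1 data set gives the saddle point and the energies: electronic energies at B3LYP-D3/TZVP in the gas phase, each side as the set optimised it, each molecule on its own. Ours, on the set's geometries, are the bond orders (Wiberg, IAO basis) and the IAO charges, at B3LYP-D3(BJ)/def2-SVP. The set assigned the saddle point to this reaction with a trained classifier, and it reports no path followed from it at a DFT level.

How long are the four bonds in the ring? The optimised saddle point has 1.91 Å for C4-C2 and 1.27 Å for O5-H2 and 1.32 Å for H2-C2 and 1.80 Å for O5-C4 at the transition state. For the new carbon-carbon contact, the forecast of 1.68 Å for C4-C2 came out 0.23 Å too short. The forecast of 1.30 Å for H2-C2 came out 0.02 Å too short, which counts as a hit.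

How far has each bond come? Among the forming bonds, at the transition state, C4-C2 and O5-H2 are about equally far along. On the breaking pair: at the transition state, O5-C4 and H2-C2 are about equally far along. The blind forecast that C4-C2 would be further along than H2-C2 at the transition state stays open: the calculation does not settle it. As for where the saddle point sits between the two sides, this is a central transition state.

Now the energies. The calculation finds a barrier of 76.3 kcal/mol above the separate reactants. On that height, the blind forecast of 68.0 kcal/mol for the barrier came out 8.3 kcal/mol too low. Comparing the two sides comes out as a -0.2 kcal/mol reaction energy. The way back faces a reverse barrier of 76.5 kcal/mol above the separate products.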